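`Br[C:9]([CH:4]=[CH2:8])=[CH2:6].C[C:5](C(=O)C(F)(F)F)=[CH2:1]`

Notes for later, on what "the barrier" means for one saddle point.

The reacting atoms form a ring of six: C8, C4, C9 and C6 from one molecule, C5 and C1 from the other. The step as drawn: `Br[C:9]([CH:4]=[CH2:8])=[CH2:6].C[C:5](C(=O)C(F)(F)F)=[CH2:1]>>C[C@@:5]1(C(=O)C(F)(F)F)[CH2:8][CH:4]=[C:9](Br)[CH2:6][CH2:1]1`. The step drawn here, read from left to right, is a Diels-Alder reaction.

Reading the drawing, C8-C5 and C6-C1 are the two new bonds. C5-C1 drops to a single bond, C9-C6 and C8-C4 each drop to a single bond, and C4-C9 rises to a double bond. Bromine stays on C9. C5 keeps its methyl and trifluoroacetyl groups and ends as a ring carbon with four carbon neighbours. The transition state is exo, with trifluoroacetyl as the reference group, and s-cis: the carbonyl oxygen on C5 lies on the same side of its bond to C5 as the double bond C5-C1.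

How high is that saddle point? What number stands for its height once the kind of energy changes, and what number once the count starts from another place?

Unless something else is named, an energy here is an electronic energy at ωB97M-V/def2-TZVP on geometries from B3LYP-D3(BJ)/def2-SVP in the gas phase and a barrier is counted from the separated molecules. The calculation gives a 16.3 kcal/mol barrier at ωB97M-V/def2-TZVP//B3LYP-D3(BJ)/def2-SVP in the gas phase, in electronic energy, above the separated molecules. Every number from here on belongs to this one saddle point, so each needs its label.

Now up the ladder of energy kinds. The next rung carries an 18.0 kcal/mol barrier at ωB97M-V/def2-TZVP//B3LYP-D3(BJ)/def2-SVP in the gas phase, in electronic energy with zero-point energy, above the separated molecules. The enthalpy of activation is the enthalpy of the saddle point minus the enthalpy of the starting molecules. For this step that rung carries a 17.4 kcal/mol barrier at ωB97M-V/def2-TZVP//B3LYP-D3(BJ)/def2-SVP in the gas phase, in enthalpy, above the separated molecules. The free-energy rung has a 31.5 kcal/mol barrier at ωB97M-V/def2-TZVP//B3LYP-D3(BJ)/def2-SVP in the gas phase, in free energy (harmonic, 1 atm), above the separated molecules. Treating the low modes differently brings a 32.2 kcal/mol barrier at ωB97M-V/def2-TZVP//B3LYP-D3(BJ)/def2-SVP in the gas phase, in free energy (low modes after Grimme, 1 atm), above the separated molecules. The standard state is the remaining choice. On the harmonic route the step shows a 29.6 kcal/mol barrier at ωB97M-V/def2-TZVP//B3LYP-D3(BJ)/def2-SVP in the gas phase, in free energy (harmonic, 1 M), above the separated molecules. On the Grimme route it shows a 30.4 kcal/mol barrier at ωB97M-V/def2-TZVP//B3LYP-D3(BJ)/def2-SVP in the gas phase, in free energy (low modes after Grimme, 1 M), above the separated molecules.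

From where does the count start? Two zeros are in play: the separated molecules, and the complex that the two molecules form. From that complex the calculation has an 18.0 kcal/mol barrier at ωB97M-V/def2-TZVP//B3LYP-D3(BJ)/def2-SVP in the gas phase, in electronic energy, above the complex of the two partners. The free-energy counterpart from the same complex is a 21.9 kcal/mol barrier at ωB97M-V/def2-TZVP//B3LYP-D3(BJ)/def2-SVP in the gas phase, in free energy (harmonic, 1 atm), above the complex of the two partners.

Now the gap between the two zeros, as a number of its own.

Counted from the complex of the two partners the barrier in electronic energy at B3LYP-D3(BJ)/def2-SVP in the gas phase is 3.8 kcal/mol higher than counted from the separated molecules. Keep basis-set superposition in mind: with a double-zeta basis, partners that sit close use each other's basis functions, so the complex and the saddle point both come out a few kcal/mol too low relative to the separated molecules.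

Last question: where does the step lead?

The step has a reaction energy of -39.5 kcal/mol at B3LYP-D3(BJ)/def2-SVP in the gas phase, in electronic energy, between the minima at the two ends of the path. The same path has a reaction energy of -42.3 kcal/mol at ωB97M-V/def2-TZVP//B3LYP-D3(BJ)/def2-SVP in the gas phase, in electronic energy, between the minima at the two ends of the path.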